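`C[Se@](=O)[CH2:3][CH2:9][O:6][C:2](C)=[O:8]`

Take nothing on trust; begin with what has to happen. One bond forms, H3-O8. Two bonds break, H3-C3 and C9-O6. The whole change is written `C[Se@](=O)[CH2:3][CH2:9][O:6][C:2](C)=[O:8]>>C[C:2]([OH:8])=[O:6].C[Se@](=O)[CH:3]=[CH2:9]`.

The reactant is `C[Se@](=O)[CH2:3][CH2:9][O:6][C:2](C)=[O:8]`. In it C3 carries the selenium atom, which also holds a methyl group and an oxygen atom. C3 also carries H3 and is joined to C9. C9 is a methylene carbon bonded to O6, the single-bonded oxygen of the acetate group. O6 is bonded to C2, and C2 is doubly bonded to O8. The products are acetic acid, `C[C:2]([OH:8])=[O:6]`, and the vinyl selenoxide `C[Se@](=O)[CH:3]=[CH2:9]`. As drawn, C3-C9 rises to a double bond. O6-C2 rises to a double bond as well. C2-O8 drops to a single bond. Count round the atoms involved: C3, H3, O8, C2, O6, C9. At the transition state the reacting atoms form a ring of six atoms.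

What is open? Where on the path does the transition state lie? Does the hydrogen leave C3 at the pace at which it arrives at O8? Does the path hold one stage or several? How high is the barrier?

A sceptic needs the conventions settled beforehand. For the bonds, the charges are IAO charges and the bond orders are of Wiberg's kind, in the IAO basis. For the energies, unless something else is named, an energy here is an electronic energy at B3LYP-D3(BJ)/def2-SVP in the gas phase, and a barrier is counted from the minimum at the reactant end of the path.

Start at the reactant end and look at three things: the distance from H3 to the carbonyl oxygen O8, the hold of C3 on H3, and the link between C9 and the acetate oxygen. The calculation finds that at 3% of the stretch of the path in which the bonds change the electronic energy at B3LYP-D3(BJ)/def2-SVP in the gas phase is 15.8 kcal/mol above the minimum at the reactant end of the path, with H3-O8 at 1.79 Å (bond order 0.05), H3-C3 at 1.09 Å (0.88), C9-O6 at 1.54 Å (0.87).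

Next, the place of the saddle point. In the computed path, the transition state lies at 47% of the stretch of the path in which the bonds change. The same three bonds are the ones to inspect there: at 47% of the stretch of the path in which the bonds change the electronic energy at B3LYP-D3(BJ)/def2-SVP in the gas phase is 44.3 kcal/mol above the minimum at the reactant end of the path, with H3-O8 at 1.21 Å (bond order 0.44), H3-C3 at 1.40 Å (0.41), C9-O6 at 1.88 Å (0.45). How does that place count against the bond changes themselves? Judged by how far the bond changes have come, the transition state is central.

Now the hydrogen, which sits between two partners. Which of its two bonds has come further at the top? The bond orders say that at the transition state, H3-C3 and H3-O8 are about equally far along. Each bond also has its own midpoint on the path: H3-C3 is half changed at 45% of the stretch of the path in which the bonds change, H3-O8 is half changed at 46% of that stretch, and C9-O6 is half changed at 47% of that stretch.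

Is there a pause anywhere, a second hump? As to the form of the profile, the path runs in one stage.

Then the height. The path's own top amounts to a 44.3 kcal/mol barrier in electronic energy above the minimum at the reactant end of the path at B3LYP-D3(BJ)/def2-SVP in the gas phase. On the same geometries a second functional yields a 48.2 kcal/mol barrier in electronic energy above the minimum at the reactant end of the path at ωB97M-V/def2-TZVP//B3LYP-D3(BJ)/def2-SVP in the gas phase.

What remains is the product end. Look there at the new acid hydrogen on O8, at its distance from C3, and at the gap between C9 and O6: at 98% of the stretch of the path in which the bonds change the electronic energy at B3LYP-D3(BJ)/def2-SVP in the gas phase is 25.2 kcal/mol above the minimum at the reactant end of the path, with H3-O8 at 0.98 Å (bond order 0.79), H3-C3 at 2.02 Å (0.04), C9-O6 at 2.27 Å (0.07).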